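The question: which bonds does the reaction `[N-:4]=[N+:8]=[O:9].COC(=O)O[CH:5]=[CH2:6]>>COC(=O)O[C@H:5]1[N:4]=[N:8][O:9][CH2:6]1` make and lose, and what stands at its reacting atoms? In the alkene, methyl vinyl carbonate `[CH2:6]=[CH:5]OC(=O)OC`, C5 carries one hydrogen and the oxygen of the methyl carbonate group, and C6 is a methylene end with two hydrogens. In nitrous oxide `[N-:4]=[N+:8]=[O:9]`, N4 and O9 are the two terminal atoms, with N8 between them; as drawn, N4 bears the negative formal charge and N8 the positive one. The step drawn here, read from left to right, is a 1,3-dipolar cycloaddition of nitrous oxide to an alkene. The product `COC(=O)O[C@@H:5]1[CH2:6][O:9][N:8]=[N:4]1` is one neutral molecule built on a ring of five atoms, running C5, N4, N8, O9, C6 and back to C5. Two bonds are new on the product side: N4-C5 joins the nitrogen end to the carbon bearing the carbonate oxygen, and O9-C6 joins the oxygen end to the methylene carbon. The double bond of the alkene is gone: C6-C5 drops to a single bond. O9-N8 drops to a single bond as well, and the one double bond in the ring stands between N4 and N8. The product carries no formal charges. C5 is a stereocentre as drawn, with hydrogen, the carbonate oxygen, N4 and C6 around it. Both levels are run on one set of geometries, from B3LYP-D3(BJ)/def2-SVP; by reaction energy is meant the difference between the separate, relaxed molecules of the two sides; all energies are electronic energies in the gas phase. The reaction energy of this step is -5.4 kcal/mol at B3LYP-D3(BJ)/def2-SVP, -10.3 kcal/mol at ωB97M-V/def2-TZVP: the reaction energy shifts by -4.9 kcal/mol. For this class (152 counted steps), the shift has a median of -5.0 kcal/mol, eight of ten from -6.2 kcal/mol to -3.9 kcal/mol; this step, one of those counted, lies inside that span. Given a further step of the class, its reaction energy at B3LYP-D3(BJ)/def2-SVP less 5.0 kcal/mol stands for the one at ωB97M-V/def2-TZVP; 1.2 kcal/mol is the margin (how far that span reaches from its median); such a margin covers the move from one level to the other and says nothing of the error left at the second. For this step the rule yields -5.4 kcal/mol less 5.0 kcal/mol, that is -10.4 kcal/mol; at ωB97M-V/def2-TZVP the calculation gives -10.3 kcal/mol; the difference, 0.1 kcal/mol, is inside the margin.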